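You asked: when this ring gives up sulfur dioxide, which number do I quote as "the barrier"?

Let us begin with the drawing, `CC(=O)O[C:1]1=[CH:5][CH2:7][S:6](=O)(=O)[CH2:4]1`. The ring has five atoms, one of them sulfur. The ester group sits on C1, and C1 carries a double bond to C5. S6 bears two oxygens and is bonded to two ring carbons, C4 and C7. C4 is a methylene next to C1, and C7 is a methylene next to C5.

Losing sulfur dioxide means that C4-S6 and C7-S6 break. C7-C5 rises to a double bond, C1-C4 rises to a double bond, and C1-C5 drops to a single bond. The products are the diene `[CH2:7]=[CH:5][C:1](=[CH2:4])OC(C)=O`, with the ester group on C1, and `O=S=O`.

From these structures, the forecaster pictured both carbon-sulfur bonds stretching in one concerted motion. It reasoned that bond breaking would run ahead of the gain in conjugation. It expected the ester oxygen to help only weakly, since that oxygen would be poorly placed to stabilize either end. The forecaster reasoned that two carbon-sulfur single bonds would be traded for one extra carbon-carbon pi bond and a very stable sulfur dioxide molecule. It expected that exchange to come out uphill in electronic energy, and it thought the conjugated diene would be unable to pay for two single bonds.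

Now we need a number, and first a convention. To fix our terms, what follows is electronic energy at ωB97M-V/def2-TZVP on geometries from B3LYP-D3(BJ)/def2-SVP in the gas phase wherever nothing else is named, with each barrier counted from the reactant at its lowest located minimum. For this saddle point, the calculation arrives at a barrier in electronic energy above the reactant at its lowest located minimum at ωB97M-V/def2-TZVP//B3LYP-D3(BJ)/def2-SVP in the gas phase that comes to 33.7 kcal/mol. On the height of the climb, the blind forecast of 36.0 kcal/mol for the barrier in electronic energy above the reactant at its lowest located minimum at ωB97M-V/def2-TZVP//B3LYP-D3(BJ)/def2-SVP in the gas phase was 2.3 kcal/mol too high.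

Between the two sides of the step stands a reaction energy in electronic energy between the separate, relaxed molecules of the two sides at ωB97M-V/def2-TZVP//B3LYP-D3(BJ)/def2-SVP in the gas phase that comes to 17.2 kcal/mol. The blind forecast of 17.0 kcal/mol for the reaction energy in electronic energy between the separate, relaxed molecules of the two sides at ωB97M-V/def2-TZVP//B3LYP-D3(BJ)/def2-SVP in the gas phase was 0.2 kcal/mol too low, which counts as a hit.

One saddle point can carry several barrier numbers, all of them correct, so let us change only the method. Keeping the structures of the saddle point and of the minima on both sides as B3LYP-D3(BJ)/def2-SVP gave them, the barrier in electronic energy above the reactant at its lowest located minimum in the gas phase is 19.6 kcal/mol at B3LYP-D3(BJ)/def2-SVP, 28.0 kcal/mol at M06-2X/6-311+G(d,p), 30.1 kcal/mol at M06-2X/6-31G(d), 29.0 kcal/mol at ωB97X-D/6-311+G(d,p) and 33.7 kcal/mol at ωB97M-V/def2-TZVP.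

Now take the geometry's own level as the reference. Going from B3LYP-D3(BJ)/def2-SVP to M06-2X/6-311+G(d,p)//B3LYP-D3(BJ)/def2-SVP, in electronic energy in the gas phase, raises the barrier, counted from the reactant at its lowest located minimum, by 8.4 kcal/mol. In the same way, going from B3LYP-D3(BJ)/def2-SVP to M06-2X/6-31G(d)//B3LYP-D3(BJ)/def2-SVP, in electronic energy in the gas phase, raises the barrier, counted from the reactant at its lowest located minimum, by 10.5 kcal/mol. Likewise, going from B3LYP-D3(BJ)/def2-SVP to ωB97X-D/6-311+G(d,p)//B3LYP-D3(BJ)/def2-SVP, in electronic energy in the gas phase, raises the barrier, counted from the reactant at its lowest located minimum, by 9.4 kcal/mol.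

The last thing to vary is the medium around the molecule. Going from the gas phase to a conductor-like polarizable continuum model of toluene at B3LYP-D3(BJ)/def2-SVP, in electronic energy, moves the barrier, counted from the reactant at its lowest located minimum, by 0.5 kcal/mol, which counts as about the same, and going from the gas phase to the SMD (solvation model based on density) continuum model of toluene at B3LYP-D3(BJ)/def2-SVP, in electronic energy, moves the barrier, counted from the reactant at its lowest located minimum, by 0.4 kcal/mol, which counts as about the same. Likewise, going from the gas phase to a conductor-like polarizable continuum model of acetonitrile at B3LYP-D3(BJ)/def2-SVP, in electronic energy, moves the barrier, counted from the reactant at its lowest located minimum, by 0.7 kcal/mol, which counts as about the same, and going from the gas phase to the SMD (solvation model based on density) continuum model of acetonitrile at B3LYP-D3(BJ)/def2-SVP, in electronic energy, moves the barrier, counted from the reactant at its lowest located minimum, by 0.7 kcal/mol, which counts as about the same.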